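Notes to self on the bond changes in `[H]/N=[C:5](N)/[N:2]=[C:1](/C)[N:3](C)N>>[H]/N=[C:5](\N)[N:3](C)N.C[C:1]#[N:2]`. N3-C5 forms. C5-N2 breaks, and N3-C1 breaks. C1-N2, drawn as a double bond in the reactant, rises to a triple bond in the nitrile product.

Reading the reactant `[H]/N=[C:5](N)/[N:2]=[C:1](/C)[N:3](C)N`: C1 carries a methyl group, the imine nitrogen N2 and the amine nitrogen N3. N3 in turn carries a methyl group and an amino group. N2 is joined to C5, the carbon that also holds an amino group and an imino group. So the chain runs N3, C1, N2, C5, and the two ends of that chain, N3 and C5, are the atoms that have to meet. At the saddle point the reacting atoms form a ring of four atoms: C1, N2, C5 and N3.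

What leaves is `C[C:1]#[N:2]`, made of C1, its methyl group and N2. What stays is `[H]/N=[C:5](\N)[N:3](C)N`, where N3 now sits on C5 and keeps its methyl and amino groups. In effect the hydrazine nitrogen is handed from one carbon to the other while the piece in between is cut out.

The questions I want answered here. How high is the barrier for this exchange through a ring of four atoms? How does the product side compare in energy with the reactant side? And what does each of the other levels give on the same set of optimised structures?

Convention for everything below: energies are given in electronic energy at B3LYP-D3(BJ)/def2-SVP in the gas phase, unless something else is named, and a barrier is counted from the minimum at the reactant end of the path.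

Starting with the level that found the geometries, the saddle point stands for a 60.5 kcal/mol barrier in electronic energy above the minimum at the reactant end of the path at B3LYP-D3(BJ)/def2-SVP in the gas phase. For the two ends of the path I get a reaction energy of 3.4 kcal/mol in electronic energy between the minima at the two ends of the path at B3LYP-D3(BJ)/def2-SVP in the gas phase.

Now the single points, one level at a time. The single point that leaves out the D3 term gives a 62.4 kcal/mol barrier in electronic energy above the minimum at the reactant end of the path at B3LYP/def2-SVP//B3LYP-D3(BJ)/def2-SVP in the gas phase. Against the geometry's own level, in electronic energy in the gas phase, the change from B3LYP-D3(BJ)/def2-SVP to B3LYP/def2-SVP//B3LYP-D3(BJ)/def2-SVP raises the barrier, counted from the minimum at the reactant end of the path, by 1.9 kcal/mol. The same single points yield a reaction energy of 2.9 kcal/mol in electronic energy between the minima at the two ends of the path at B3LYP/def2-SVP//B3LYP-D3(BJ)/def2-SVP in the gas phase.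

Next level in the list. Here the calculation finds a 59.7 kcal/mol barrier in electronic energy above the minimum at the reactant end of the path at M06-2X/def2-TZVP//B3LYP-D3(BJ)/def2-SVP in the gas phase. As for the shift, in electronic energy in the gas phase, the change from B3LYP-D3(BJ)/def2-SVP to M06-2X/def2-TZVP//B3LYP-D3(BJ)/def2-SVP moves the barrier, counted from the minimum at the reactant end of the path, by 0.8 kcal/mol, which counts as about the same. The ends of the path come out with a reaction energy of -0.1 kcal/mol in electronic energy between the minima at the two ends of the path at M06-2X/def2-TZVP//B3LYP-D3(BJ)/def2-SVP in the gas phase.

Remaining level. Its single points return a 58.4 kcal/mol barrier in electronic energy above the minimum at the reactant end of the path at ωB97M-V/def2-TZVP//B3LYP-D3(BJ)/def2-SVP in the gas phase. The two minima are separated by a reaction energy of 0.3 kcal/mol in electronic energy between the minima at the two ends of the path at ωB97M-V/def2-TZVP//B3LYP-D3(BJ)/def2-SVP in the gas phase. For the shift, in electronic energy in the gas phase, the change from B3LYP-D3(BJ)/def2-SVP to ωB97M-V/def2-TZVP//B3LYP-D3(BJ)/def2-SVP lowers the barrier, counted from the minimum at the reactant end of the path, by 2.1 kcal/mol.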